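The bonds to be made and broken stand in the reaction as drawn, `Brc1ccc(/[CH:4]=[CH:2]\[CH2:6][O:3][CH:1]=[CH2:5])cc1>>Brc1ccc([C@@H:4]([CH2:5][CH:1]=[O:3])[CH:2]=[CH2:6])cc1`: C5-C4 forms and O3-C6 breaks. As drawn, from left to right, this step is a Claisen-type [3,3]-sigmatropic rearrangement of an allyl vinyl or allyl aryl ether, sulfide or amine.

The reactant is an open-chain ether. On one side of O3 lies a vinyl group, in which C1 bears one hydrogen and is doubly bonded to C5, a methylene end. On the other side lies the methylene carbon C6, joined to C2, and C2 is doubly bonded to C4. C2 and C4 each carry one hydrogen, and C4 also carries a phenyl ring with bromine para to the chain. Across the C2-C4 double bond, C6 and the ring stand cis as drawn. The bromine and the ring carbons lie outside the set of reacting atoms. Neither C5 nor C6 has any substituent beyond its hydrogens and its neighbour in the chain.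

In the same step, C1-O3 rises to a double bond, C6-C2 rises to a double bond, C5-C1 drops to a single bond and C2-C4 drops to a single bond. At the saddle point the reacting atoms C1, C5, C4, C2, C6 and O3 form a ring of six atoms in a boat shape.

The product is an open-chain aldehyde, with a new carbonyl group at C1 and a new vinyl group made up of C2 and C6. Through the new C5-C4 bond, C4 is a stereocentre, drawn as one configuration, and it now bears hydrogen, the bromophenyl ring, C2 and C5.

On geometries from B3LYP-D3(BJ)/def2-SVP throughout: electronic energies in the gas phase, with barriers from the reactant at its lowest located minimum. This step's barrier is 42.1 kcal/mol at M06-2X/def2-TZVP and 40.8 kcal/mol at ωB97M-V/def2-TZVP: it moves by -1.3 kcal/mol. Among the 2,091 steps of its class computed alike the median move is -1.1 kcal/mol; between -1.6 kcal/mol and -0.2 kcal/mol lie eight of ten: this step lies inside that span. The barrier at M06-2X/def2-TZVP with the class's median added came within 0.9 kcal/mol of the barrier at ωB97M-V/def2-TZVP in eight of ten or more of these steps: allow for as much on a next step of the class. On this step itself 42.1 kcal/mol with the median added gives 41.0 kcal/mol, 0.2 kcal/mol from the 40.8 kcal/mol at ωB97M-V/def2-TZVP: within that allowance.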